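`CC1(C)CC(=O)[N-:2]/[N+:8]1=[CH:7]\C.C[N:5]=[CH2:6]`

Two bonds have to be made here, C7-C6 and N2-N5, and the reaction as drawn is `CC1(C)CC(=O)[N-:2]/[N+:8]1=[CH:7]\C.C[N:5]=[CH2:6]>>CC1(C)CC(=O)[N:2]2[N:8]1[C@H:7](C)[CH2:6][N:5]2C`. On the way, C7-N8 drops to a single bond and C6-N5 drops to a single bond.

Look at the left-hand partner the way a chemist looks at a starting material on the shelf. It is a five-membered ring with a carbonyl group next to N2. N2 carries the negative charge and N8 the positive one. N8 is bonded to the ring carbon with two methyl groups and double-bonded to C7, which carries a methyl group of its own. The right-hand partner is small: C6 is a methylene end, double-bonded to N5, and N5 carries a methyl group. C7 meets C6 and N2 meets N5. A new five-membered ring closes through N2, N8, C7, C6 and N5, and it shares N2 and N8 with the old one.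

As drawn, from left to right, this step is a 1,3-dipolar cycloaddition of an azomethine imine to an imine. This way round is one of two ways in which these two partners could add; calculation alone does not settle which way such partners take in an experiment.

The saddle point for this way round has the exo shape. It was optimised at B3LYP-D3(BJ)/def2-SVP, and so were the minima on both sides. A chemist planning a reaction wants a barrier to work with, and two questions come up. How high is it at the level of the geometry? What do other levels give on those structures?

Energies are given in electronic energy at B3LYP-D3(BJ)/def2-SVP in the gas phase and a barrier is counted from the separated molecules, unless something else is named. The geometry's own level comes to a barrier that comes to 13.9 kcal/mol above the separated molecules, in electronic energy at B3LYP-D3(BJ)/def2-SVP in the gas phase. Those structures then go to two further levels as single points. One of them gives a barrier that comes to 22.9 kcal/mol above the separated molecules, in electronic energy at B3LYP/def2-SVP//B3LYP-D3(BJ)/def2-SVP in the gas phase. The other arrives at a barrier that comes to 15.4 kcal/mol above the separated molecules, in electronic energy at ωB97X-D/def2-SVP//B3LYP-D3(BJ)/def2-SVP in the gas phase.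

Now the whole step, with the product set against the two starting molecules. The geometry's own level has a reaction energy of -12.0 kcal/mol between the separate, relaxed molecules of the two sides, in electronic energy at B3LYP-D3(BJ)/def2-SVP in the gas phase. The single points give a reaction energy of -3.7 kcal/mol between the separate, relaxed molecules of the two sides, in electronic energy at B3LYP/def2-SVP//B3LYP-D3(BJ)/def2-SVP in the gas phase. The remaining level has a reaction energy of -20.4 kcal/mol between the separate, relaxed molecules of the two sides, in electronic energy at ωB97X-D/def2-SVP//B3LYP-D3(BJ)/def2-SVP in the gas phase.

Back to the barrier, and to the gap between each level and the geometry's own.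

At B3LYP-D3(BJ)/def2-SVP, in electronic energy, the D3(BJ) dispersion term lowers the barrier, counted from the separated molecules, by 9.0 kcal/mol. Turning to the remaining level, set against B3LYP-D3(BJ)/def2-SVP, ωB97X-D/def2-SVP//B3LYP-D3(BJ)/def2-SVP raises the barrier, counted from the separated molecules, by 1.5 kcal/mol; both barriers are in electronic energy in the gas phase.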